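In `C[O:4][C:1][CH2:3]C1OCCO1>>C[O:4]/[CH:1]=[CH:3]/C1OCCO1`, C1 carries a methoxy group through O4, and its other neighbour is C3. C3 is a methylene carbon that holds H3 and a second hydrogen, and it is bonded to the acetal carbon of a dioxolane ring. That ring has five atoms: the acetal carbon, two oxygens and two methylene carbons. The two ring oxygens sit on the acetal carbon, one atom away from C3. One reacting carbon therefore has an oxygen directly on it, and the other has an acetal carbon on it.

The step drawn here, read from left to right, is a 1,2-shift of hydrogen in a singlet carbene.

Read from the drawing, the reactant has a carbene carbon, C1, with two neighbours, O4 and C3, and with no hydrogen of its own. The product is an enol ether. In it, C1 has three neighbours, O4, C3 and the former H3, while C3 has C1, the acetal carbon and the one remaining hydrogen. Counting atoms on both sides of the arrow gives the same formula, so the reactant and the product are isomers, and nothing enters or leaves.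

The hydrogen H3 goes from C3 to C1 in this one step. H3-C1 forms, a new bond to the carbene carbon. H3-C3 breaks. C3-C1 rises to a double bond. O4-C1 is drawn as a single bond on both sides of the arrow.

The rest of the molecule stays as drawn. The methyl group stays on O4, and the second hydrogen stays on C3. The dioxolane ring is the same on both sides, and its acetal carbon is now attached to an alkene carbon, C3. In the product the methoxy group stands on one end of the new double bond and the ring on the other end, and each end carries one hydrogen.

How far a bond has come means the share that it has made of its change in Wiberg bond order between the path's two ends; energies are electronic, at B3LYP-D3(BJ)/def2-SVP, in the gas phase, counted from the minimum at the reactant end of the path. 22.1 kcal/mol up to the saddle point, -50.5 kcal/mol from end to end of the path. The saddle point has H3-C1 at 1.32 Å (bond order 0.46) and H3-C3 at 1.34 Å (bond order 0.44). The 74 steps of its class, computed alike, have a median of 48% for how far the two forming and breaking bonds have come at the saddle point, and eight of ten lie between 38% and 52%; here it is 50% on the mean: this step lies inside that span. Halved at the median of their reaction energies, -53.6 kcal/mol, these steps show a median of 44% at the saddle points of the more downhill half and of 51% in the other half: in this class the bonds have come less far at the saddle points of the more downhill steps; this step is of the less downhill half. Taken class by class, 116 classes computed alike: the classes' saddle points lie at a median of 27% in the third with the most downhill median reaction energies (-107.7 kcal/mol to -31.9 kcal/mol), 40% in the middle third, 51% in the third at the uphill end (-6.0 kcal/mol to +37.8 kcal/mol); this step's class, at -53.6 kcal/mol, belongs to the first third; for related steps textbooks know this direction, the more downhill the earlier the saddle point, as the Hammond postulate. Within 10 points of the median of this step's class: there lie eight of ten or more of its steps, and so much a next step of the class has to allow for; less far the more downhill that next step is.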